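The bonds to be made and broken in this step are named by the atom labels of the reaction `Fc1ccc([C:8]2=[CH:4][CH:1]=[CH:5][C@@H:9]2[SiH3:3])cc1>>Fc1ccc([C@@:8]2([SiH3:3])[CH:4]=[CH:1][CH:5]=[CH:9]2)cc1`. The step drawn here, read from left to right, is a [1,5]-sigmatropic shift of a silyl group around a cyclopentadiene ring. The reactant `Fc1ccc([C:8]2=[CH:4][CH:1]=[CH:5][C@@H:9]2[SiH3:3])cc1` is a five-membered carbocycle with two ring double bonds, C8-C4 and C1-C5, joined through the single bond C4-C1. The fifth ring atom, C9, is saturated and stands between C5 and C8. It bears one hydrogen and the silyl group, whose silicon atom is Si3 and carries three hydrogens. C8 carries the para-fluorophenyl group and no hydrogen, while C4, C1 and C5 bear one hydrogen each. The aryl ring and its fluorine have no labels, and none of their bonds stands among those that change. At silicon, one bond is made and one is broken: Si3-C8 forms and Si3-C9 breaks. C8 and C9 are neighbours in the ring, so silicon ends on the carbon adjacent to the one that held it. Four ring bonds change their drawn order. C9-C5 rises to a double bond, and C4-C1 rises to a double bond. C8-C4 drops to a single bond, and C1-C5 drops to a single bond. The product `Fc1ccc([C:8]2([SiH3:3])[CH:4]=[CH:1][CH:5]=[CH:9]2)cc1` has its ring double bonds at C4-C1 and C9-C5, and its saturated ring atom is now C8, which bears both the silyl group and the para-fluorophenyl group, while C9 bears one hydrogen. Electronic energies in the gas phase, barriers from the reactant at its lowest located minimum; both levels on geometries from B3LYP-D3(BJ)/def2-SVP. Between B3LYP-D3(BJ)/def2-SVP and B3LYP-D3(BJ)/def2-TZVP this step's barrier moves by -0.5 kcal/mol: from 17.1 kcal/mol to 16.6 kcal/mol. That move has a median of -0.1 kcal/mol in its class (212 steps computed alike) and runs from -0.5 kcal/mol to +0.3 kcal/mol in eight of ten: this step lies at the lower edge of that span. A small median move, -0.1 kcal/mol: on a next step of this class computed alike allow for 0.4 kcal/mol around the barrier at B3LYP-D3(BJ)/def2-SVP with the median added: so near the sum came to the barrier at B3LYP-D3(BJ)/def2-TZVP in eight of ten or more of these steps. For this step too the sum came within the allowance: 17.0 kcal/mol, 0.4 kcal/mol from its barrier at B3LYP-D3(BJ)/def2-TZVP.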